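What does the barrier of this step come to in two kinds of calculation, and what should I allow for on the next step of its class?

Start with the groups around the reacting atoms, which the drawing gives you: `C[N+:1](C)(C)[N-:4][C:3](=[O:5])[c:6]1cccc(C#N)c1>>C[N:1](C)C.N#Cc1ccc[c:6]([N:4]=[C:3]=[O:5])c1`. The step drawn here, read from left to right, is a Curtius-type rearrangement of an N-acyl aminimide, the carbon group passing from the acyl carbon to nitrogen as the tertiary amine leaves.

In the reactant `C[N+:1](C)(C)[N-:4][C:3](=[O:5])[c:6]1cccc(C#N)c1`, N1 bears three methyl groups and a formal positive charge. Its fourth bond goes to N4, which bears a formal negative charge and no hydrogen. The positive and negative charges balance, and the molecule as a whole is neutral. N4 is bonded to the acyl carbon C3, and C3 has a double bond to O5. The remaining bond of C3 goes to C6, a member of a six-membered benzene ring. That ring also carries a cyano group, in the meta position relative to C6.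

Now take the bonds one at a time. N4-N1 breaks, and N1 leaves with its three methyl groups as trimethylamine, `C[N:1](C)C`, where N1 carries no formal charge. C6-C3 breaks. C6-N4 forms. C3-N4 rises to a double bond. What is new in the second product, `N#Cc1ccc[c:6]([N:4]=[C:3]=[O:5])c1`, is an isocyanate group on the ring: C6 now bears N4 in the place of C3, N4 has lost its formal charge, and C3 bears only its double bonds to N4 and O5.

Both barriers are electronic energies in the gas phase, counted from the reactant at its lowest located minimum, on geometries from B3LYP-D3(BJ)/def2-SVP. The barrier of this step: 42.0 kcal/mol at M06-2X/def2-TZVP; 41.3 kcal/mol at ωB97M-V/def2-TZVP; the move, -0.7 kcal/mol. The median move among 33 steps of its class computed alike is -0.7 kcal/mol; the middle eight tenths reach from -0.8 kcal/mol to -0.3 kcal/mol: this step lies inside that span. Take the barrier at M06-2X/def2-TZVP of a next step computed alike and add the median of its class; the barrier at ωB97M-V/def2-TZVP should lie within 0.4 kcal/mol of that: in the class itself that held for eight of ten or more of the steps. If nothing is added, this step's barrier at M06-2X/def2-TZVP is 0.7 kcal/mol off the one at ωB97M-V/def2-TZVP; the sum comes to 41.3 kcal/mol with the median, 0.0 kcal/mol away: within the allowance. The 33 steps counted include this step.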